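What sits on the reacting atoms? In `COCc1ccc([C:4]#[N+:7][S-:5])cc1` the carbon C4 carries a benzene ring on one side and is drawn with a triple bond to N7 on the other. N7 carries S5, and the formal charges stand on these two atoms: positive on N7, negative on S5. The partner is acetylene, `[CH:8]#[CH:9]`, whose carbons C8 and C9 each bear one hydrogen and nothing else.

Which bonds form? Two bonds form, C4-C8 and S5-C9, as the reaction of the methoxymethyl member has it: `COCc1ccc([C:4]#[N+:7][S-:5])cc1.[CH:8]#[CH:9]>>COCc1ccc(-[c:4]2[n:7][s:5][cH:9][cH:8]2)cc1`. The product `COCc1ccc(-c2ccsn2)cc1` holds a five-membered ring with one nitrogen and one sulfur in it, and the benzene ring stays attached to that new ring.

What differs from member to member? One group, at the position of the benzene ring para to the carbon that bears C4. The four reactants are `COCc1ccc(C#[N+][S-])cc1` with the methoxymethyl group, `O=Cc1ccc(C#[N+][S-])cc1` with the formyl group, `[S-][N+]#Cc1ccc(C2CC2)cc1` with the cyclopropyl group and `CC(=O)Oc1ccc(C#[N+][S-])cc1` with the acetoxy group. Three of these groups are joined to the ring through carbon, and the acetoxy group is joined through oxygen. The formyl group has its carbon-oxygen double bond directly on the ring, while the oxygen of the methoxymethyl group lies behind a methylene unit. Acetylene is the same throughout.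

What should that one group do to the barrier? From the structures one would expect it to reach the reacting atoms through the benzene ring alone. The forecaster reasoned that a group feeding electrons into the ring would raise the frontier orbital of the dipole and ease the approach. It reasoned that a group pulling electrons out would lower that orbital and make the bending toward the transition state cost more. The forecaster expected the highest barrier for the formyl member because it thought formyl the clearest withdrawing and conjugating group. The forecaster thought that the acetoxy group would pull weakly through its oxygen and that its barrier would lie under the formyl one. The methoxymethyl group should act close to a plain alkyl group, with a barrier under the acetoxy one. The cyclopropyl group should donate through its ring bonds and give the lowest barrier of the four.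

How high are the barriers, then? For the energies that come now, energies are given in electronic energy at ωB97M-V/def2-TZVP//B3LYP-D3(BJ)/def2-SVP in the gas phase, unless something else is named, and a barrier is counted from the separated molecules. The blind forecast that the barriers would rise in the order the cyclopropyl member, the methoxymethyl member, the acetoxy member and the formyl member stays open: the calculation does not settle it: in rising order of the barrier in electronic energy above the separated molecules at ωB97M-V/def2-TZVP//B3LYP-D3(BJ)/def2-SVP in the gas phase: the formyl member, 9.9 kcal/mol, and the acetoxy member, 10.3 kcal/mol, and the methoxymethyl member, 10.4 kcal/mol, and the cyclopropyl member, 10.5 kcal/mol, about the same. The calculation gives a range of 0.6 kcal/mol between the lowest and the highest value of the barrier in electronic energy above the separated molecules at ωB97M-V/def2-TZVP//B3LYP-D3(BJ)/def2-SVP in the gas phase in the series.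

Does the reaction energy change from member to member along with the barrier? In rising order of the reaction energy in electronic energy between the separate, relaxed molecules of the two sides at ωB97M-V/def2-TZVP//B3LYP-D3(BJ)/def2-SVP in the gas phase: the formyl member, -90.0 kcal/mol; the acetoxy member, -88.3 kcal/mol, and the methoxymethyl member, -88.0 kcal/mol, and the cyclopropyl member, -87.4 kcal/mol, about the same.

Next comes the transition state itself. By bond order is meant the Wiberg bond order in the IAO basis, by charge the IAO charge, at B3LYP-D3(BJ)/def2-SVP. How far have the new bonds come there? The transition state is early in all four members. On average the two forming bonds stand at 19% of their change in bond order at the transition state of the methoxymethyl member, while on average the two forming bonds stand at 18% of their change in bond order at the transition state of the formyl member. On average the two forming bonds stand at 19% of their change in bond order at the transition state of the cyclopropyl member, and on average the two forming bonds stand at 19% of their change in bond order at the transition state of the acetoxy member.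

How evenly do the two new bonds share that progress? At the transition state of the formyl member, C4-C8 and S5-C9 are about equally far along, with a synchronicity of 0.94 at the transition state of the formyl member. The other three members show a synchronicity of 0.95 at the transition state of the methoxymethyl member, a synchronicity of 0.95 at the transition state of the cyclopropyl member and a synchronicity of 0.95 at the transition state of the acetoxy member.

What is the distance at the carbon end? The optimised structures have C4-C8 measuring 2.27 Å at the transition state of the methoxymethyl member and C4-C8 measuring 2.27 Å at the transition state of the cyclopropyl member. The remaining pair has C4-C8 measuring 2.28 Å at the transition state of the formyl member and C4-C8 measuring 2.28 Å at the transition state of the acetoxy member.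

And the sulfur end? The calculation places 0.03 e on S5 at the transition state of the methoxymethyl member and 0.05 e on S5 at the transition state of the formyl member. The remaining pair carries 0.03 e on S5 at the transition state of the cyclopropyl member and 0.03 e on S5 at the transition state of the acetoxy member.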